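`C[C:8](=[CH:6][CH-:9][N+:2](CC#N)=[CH2:10])[CH3:7]>>C[C:8](/[CH:6]=[CH:9]\[N:2](CC#N)[CH3:10])=[CH2:7]`

`C[C:8](=[CH:6][CH-:9][N+:2](c1ccc([N+](=O)[O-])cc1)=[CH2:10])[CH3:7]>>C[C:8](/[CH:6]=[CH:9]\[N:2](c1ccc([N+](=O)[O-])cc1)[CH3:10])=[CH2:7]`

Taken from left to right as drawn, each of the two reactions is a [1,6] shift of hydrogen from a methyl group, cis to the dipole on the far carbon of the vinyl group, to the methylene end of a vinyl azomethine ylide, giving an N-methyl-1-aminodiene.

One group differs between the two drawings, the group on N2: a cyanomethyl group in the cyanomethyl member, a 4-nitrophenyl group in the 4-nitrophenyl member. On the left-hand side of each reaction stands the ylide. N2 carries the positive charge and a double bond to the methylene carbon C10. C9, bonded to N2, carries the negative charge and is joined to C6, and C6 is double-bonded to C8. C8 bears two methyl groups, one of which is C7, with H7 on it. On the right-hand side stands the aminodiene. The formal charges at N2 and C9 are gone, C10 is a methyl group on N2, and the diene runs C7, C8, C6, C9, with N2 on C9.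

The same bonds change in both members. H7-C10 forms and H7-C7 breaks. C7-C8 rises to a double bond, and so does C6-C9. C8-C6 drops to a single bond, and N2-C10 drops to a single bond.

On both sides the changed group sits directly on N2, an atom with a bond that changes, and next to C10 and C9. In the cyanomethyl member a methylene carbon is attached to N2, and the cyano group stands on that carbon. In the 4-nitrophenyl member a ring carbon is attached to N2, and the nitro group stands across the ring from it. C7 lies at the opposite end of the chain, four bonds from N2.

Right-hand side less left-hand side, taken between the reactant and the product, each at its lowest located minimum: that is either member's reaction energy; structures are not part of the comparison: reactants and products are the gas-phase ones in both media; lower means more negative or less positive, and a lower member is named only where the two differ by more than 1.0 kcal/mol; what is compared throughout is the electronic reaction energy at B3LYP-D3(BJ)/def2-SVP.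

The reaction energies in the gas phase are -22.4 kcal/mol (the cyanomethyl member) and -28.4 kcal/mol (the 4-nitrophenyl member); the difference comes to 6.0 kcal/mol, and the lower value belongs to the 4-nitrophenyl member.

For the reaction energy in a conductor-like polarizable continuum model of acetonitrile the calculation returns -21.6 kcal/mol for the cyanomethyl member and -29.7 kcal/mol for the 4-nitrophenyl member; the 4-nitrophenyl member's reaction energy is the lower of the two, by 8.1 kcal/mol.

On paper, the 4-nitrophenyl member's reaction forwards and the cyanomethyl member's backwards add up to an exchange, whose energy is the 4-nitrophenyl member's reaction energy less the cyanomethyl member's.

On going from the gas phase to the conductor-like model of acetonitrile the reaction energy of the cyanomethyl member shifts by +0.8 kcal/mol, the one of the 4-nitrophenyl member by -1.3 kcal/mol; the difference between the two changes by 2.1 kcal/mol, from -6.0 kcal/mol to -8.1 kcal/mol.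

The count for this class covers 58 pairs built from 63 reactions: 1.3 kcal/mol is the median size of a difference's change, 0.8 kcal/mol that of a reaction energy's shift; in eight pairs out of ten the change is 2.0 kcal/mol or less; for the 51 pairs that can be ranked in the gas phase, the ranking in the conductor-like model of acetonitrile is the same in 51, reversed in none and too close to call in none; the pairs counted for the class include this pair.

If a further pair from the class is to be judged, the difference in the gas phase is kept as the estimate in the conductor-like model of acetonitrile, with 2.0 kcal/mol either way covering eight cases out of ten; in 51 of the 51 ranked pairs the lower member stays the same; in this class one reaction energy alone shifts no more than a difference changes: 0.8 kcal/mol against 1.3 kcal/mol in the median; what is measured is the change of medium, not the error of the continuum model.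

In this pair the difference changes by 2.1 kcal/mol, outside the rule's 2.0 kcal/mol; in the gas phase as in the conductor-like model of acetonitrile, the lower reaction energy belongs to the 4-nitrophenyl member.

How often such an estimate holds was counted on some computed cases of the class; for further cases it may hold less often.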